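Student: For `CC(C)(C)[N:9]([C:6](C)=[O:4])[SiH3:2]>>CC(C)(C)/[N:9]=[C:6](\C)[O:4][SiH3:2]`, how high is the barrier, and what does the transition state look like?

Tutor: Seeing only these two structures, the forecaster pictured silicon bridging N9 and O4 at the transition state in a five-coordinate arrangement. Before we follow that thought, let us read the drawing slowly, because everything else starts from it. On the left, in `C[C:6](=[O:4])[N:9]([SiH3:2])C(C)(C)C`, silicon is bonded to N9. That nitrogen also carries the tert-butyl group and C6, and C6 carries a methyl group and a double bond to O4. On the right, in `C/[C:6](=[N:9]\C(C)(C)C)[O:4][SiH3:2]`, silicon is bonded to O4, and N9 is double-bonded to C6. The silyl group keeps its three hydrogens, and the tert-butyl and methyl groups stay where they were drawn. So Si2-O4 forms and Si2-N9 breaks. In the same step N9-C6 rises to a double bond, and C6-O4 drops to a single bond.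

The step drawn here, read from left to right, is a 1,3-shift of a silyl group from nitrogen to oxygen.

Now back to the forecaster, who had nothing but this drawing to work from. The forecaster reasoned that silicon tolerates five-coordinate geometries well. From that it guessed a figure for the barrier. It expected the silicon-nitrogen bond to be stretched beyond its normal length at the transition state. It expected the silicon-oxygen bond to be partly formed at that point. The forecaster reasoned that both bonds would be comparably extended relative to their equilibrium values. The forecaster concluded that bond breaking and bond forming would be about equally advanced, and that the transition state would sit centrally between reactant and product.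

With those expectations laid out, we can turn to the calculation and go through it one question at a time, beginning with the geometry.

Take the breaking bond. The optimised structures have Si2-N9 at 1.83 Å at the reactant end of the path and Si2-N9 at 2.02 Å at the transition state. The forecast of 2.05 Å for Si2-N9 came out 0.03 Å too long, which counts as a hit.

Then comes the new bond. In the calculation it appears as Si2-O4 at 1.72 Å at the product end of the path, and the transition state has Si2-O4 at 1.93 Å at the transition state. For this distance, the forecast of 1.95 Å for Si2-O4 came out 0.02 Å too long, which counts as a hit.

Lengths are one measure of a bond, and bond orders are another. Here by bond order is meant the Wiberg bond order in the IAO basis, by charge the IAO charge, at B3LYP-D3(BJ)/def2-SVP. The saddle point carries Si2-O4 with a bond order of 0.44 at the transition state and Si2-N9 with a bond order of 0.50. The two bonds at C6 have their own values, namely N9-C6 with a bond order of 1.53 and C6-O4 with a bond order of 1.30. Si2-O4 has covered 53% of the way to its product bond order, and Si2-N9 has covered 42% of the way to its product bond order. The two forming and breaking bonds have made 47% of their change in bond order on average, and the computed structure has a synchronicity of 0.88 at the transition state. The blind forecast that the transition state would be central holds: this is a central transition state.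

The charges on the three atoms around the moving group complete the picture of the saddle point. Silicon pairs 0.74 e on Si2 at the reactant end of the path with 0.77 e on Si2 at the transition state. The nitrogen pair is -0.43 e on N9 at the reactant end of the path and -0.37 e on N9 at the transition state. The oxygen pair is -0.49 e on O4 at the reactant end of the path and -0.53 e on O4 at the transition state. As for its overall shape, the path has a single stage.

That leaves your first question, the energies. Note the convention: what follows is enthalpy at PBE0-D3(BJ)/def2-SVP on geometries from B3LYP-D3(BJ)/def2-SVP in the gas phase wherever nothing else is named, with each barrier counted from the reactant at its lowest located minimum. The two sides of the step differ by a reaction energy of 1.0 kcal/mol in enthalpy between the separate, relaxed molecules of the two sides at PBE0-D3(BJ)/def2-SVP//B3LYP-D3(BJ)/def2-SVP in the gas phase.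

Two continuum media come next. Going from the gas phase to the SMD (solvation model based on density) continuum model of acetonitrile at B3LYP-D3(BJ)/def2-SVP, in electronic energy, moves the barrier, counted from the reactant at its lowest located minimum, by 0.4 kcal/mol, which counts as about the same. Going from the gas phase to the SMD (solvation model based on density) continuum model of toluene at B3LYP-D3(BJ)/def2-SVP, in electronic energy, moves the barrier, counted from the reactant at its lowest located minimum, by 0.2 kcal/mol, which counts as about the same.

Finally, the height of the climb across the levels of theory. Keeping the structures of the saddle point and of the minima on both sides as B3LYP-D3(BJ)/def2-SVP gave them, the barrier in enthalpy above the reactant at its lowest located minimum in the gas phase is 6.7 kcal/mol at B3LYP-D3(BJ)/def2-SVP, 5.9 kcal/mol at B3LYP-D3(BJ)/def2-TZVP, 5.1 kcal/mol at M06-2X/def2-TZVP, 6.3 kcal/mol at ωB97X-D/def2-SVP and 5.6 kcal/mol at PBE0-D3(BJ)/def2-SVP. The blind forecast of 23.0 kcal/mol for the barrier in enthalpy above the reactant at its lowest located minimum at PBE0-D3(BJ)/def2-SVP//B3LYP-D3(BJ)/def2-SVP in the gas phase came out 17.4 kcal/mol too high.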